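The question is which bonds change in `Fc1ccc([C:7](=[CH:8]/[CH:11]=[CH2:3])/[CH:4]=[CH:2]\[CH3:6])cc1>>Fc1ccc([C:7](/[CH:8]=[CH:11]\[CH3:3])=[CH:4]/[CH:2]=[CH2:6])cc1`, and what the calculation gives for the barrier of this step. H6-C3 has to be made and H6-C6 has to be broken. The step drawn here, read from left to right, is a [1,7]-sigmatropic hydrogen shift.

The reactant is an open chain of seven carbons, running C3, C11, C8, C7, C4, C2, C6. Its three double bonds are C11-C3, C7-C8 and C2-C4. The single bonds C8-C11 and C4-C7 link them, and the single bond C6-C2 joins the methyl end of the chain. That methyl end, C6, bears H6 and two further hydrogens. The other end, C3, is a methylene end with two hydrogens. C11, C8, C4 and C2 bear one hydrogen each. C7 bears no hydrogen; it carries a para-fluorophenyl group, and the fluorine stands para to C7 on a six-membered ring that has no bond among those that change. As drawn, C7 and C6 are cis across C2-C4, and C4 and C11 are cis across C7-C8.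

H6 passes from one end of the chain to the other. C11-C3 drops to a single bond, and C8-C11 rises to a double bond. C7-C8 drops to a single bond, and C4-C7 rises to a double bond. C2-C4 drops to a single bond, and C6-C2 rises to a double bond. In the product, C3 is the methyl end, bearing the former H6 and two further hydrogens, and C6 is a methylene end with two hydrogens. Drawn without labels, product and reactant are one structure.

The geometries come from B3LYP-D3(BJ)/def2-SVP; the barriers, electronic energies in the gas phase, count from the reactant at its lowest located minimum. 20.7 kcal/mol at B3LYP-D3(BJ)/def2-SVP, 22.7 kcal/mol at B3LYP-D3(BJ)/def2-TZVP: this step's barrier moves by +2.0 kcal/mol between the two. Among the 151 steps of its class computed alike the median move is +2.1 kcal/mol; between +1.8 kcal/mol and +2.7 kcal/mol lie eight of ten: this step lies inside that span. The barrier at B3LYP-D3(BJ)/def2-SVP with the class's median added came within 0.6 kcal/mol of the barrier at B3LYP-D3(BJ)/def2-TZVP in eight of ten or more of these steps: allow for as much on a next step of the class. Tried on this step: 22.8 kcal/mol expected, 22.7 kcal/mol found at B3LYP-D3(BJ)/def2-TZVP: off by 0.1 kcal/mol, inside the allowance.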